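Which bonds change in this step, `c1ccc([N-:1][N+:8]#[CH:3])cc1.C[C:9](C)=[CH2:2]>>C[C:9]1(C)[N:1](c2ccccc2)[N:8]=[CH:3][CH2:2]1`, and what can be said of its barrier?

Start with what sits on the reacting atoms. N1 carries a phenyl group and the formal negative charge; its neighbour N8 carries the formal positive charge and is joined by a triple bond to C3, which bears one hydrogen. In the alkene, C9 carries two methyl groups and C2 is a methylene end, the two joined by a double bond. As drawn, from left to right, this step is a 1,3-dipolar cycloaddition of a nitrile imine to an alkene. The molecule `[CH:3]#[N+:8][N-:1]c1ccccc1` supplies the chain of N1, N8 and C3, and `[CH2:2]=[C:9](C)C` supplies C2 and C9. Two new bonds form: C3-C2 joins the hydrogen-bearing end of the chain to the methylene end, and N1-C9 joins the phenyl-bearing nitrogen to the carbon with the two methyl groups. C2-C9 drops to a single bond, and C3-N8 is drawn as a double bond in the product, `C[C:9]1(C)[CH2:2][CH:3]=[N:8][N:1]1c1ccccc1`. That product is a neutral five-membered ring of C9, N1, N8, C3 and C2, with both formal charges gone.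

Every barrier here is an electronic energy at B3LYP-D3(BJ)/def2-SVP; every barrier is taken from the separated molecules; the structures are the gas-phase ones throughout, and a solvent model is laid on them in single-point calculations. In the gas phase this step's barrier is 2.6 kcal/mol; in a conductor-like polarizable continuum model of acetonitrile it is 4.3 kcal/mol; the shift with the change of medium is +1.7 kcal/mol. Across the 217 steps counted in this class, the median shift of the barrier is +2.2 kcal/mol; eight of ten lie between +1.4 kcal/mol and +3.0 kcal/mol; this step is one of the counted; it lies within that span. As for a further step of this class, the estimate of the barrier in the conductor-like model of acetonitrile is the value in the gas phase plus 2.2 kcal/mol, the margin being 0.8 kcal/mol, the farthest that the span runs from its median; the margin tells how well the one medium's barrier can stand in for the other's, nothing on the continuum model's accuracy. For the step at hand, 2.6 kcal/mol plus 2.2 kcal/mol gives 4.8 kcal/mol, beside 4.3 kcal/mol computed in the conductor-like model of acetonitrile, a distance of 0.5 kcal/mol, inside the margin; had nothing been added, 1.7 kcal/mol would lie between the two.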